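Student: For the step `CC1=CC[C@@]2(C)CC[C@](C(C)C)([OH:8])[C@@H]2[C@@H](OC(=O)c2ccc(O)cc2)C1.CN(C)c1cc[n+:9]([C:2](C)=O)cc1.CC(=O)[O-:5]>>CC1=CC[C@@]2(C)CC[C@](C(C)C)([O:8][C:2](C)=O)[C@@H]2[C@@H](OC(=O)c2ccc(O)cc2)C1.CC(=O)[OH:5].CN(C)c1cc[n:9]cc1`, how high is the barrier, and how long are O8-C2 and H8-O5 at the saddle point?

Tutor: The forecaster's first thought on seeing these structures was that O8 would attack the activated acetyl carbon C2 while the acetate would act as a general base on H8. The drawing shows an acyl transfer from an acyl pyridinium ion to an alcohol, with a carboxylate taking the proton. The forecaster was shown the structures, the changing bonds, the method and the questions, but no number.

Take the barrier first. The forecaster pictured a tightly bound ion pair in the gas phase, with acetate against the cationic ring. It reasoned that reaching the transition state would require charge to flow from acetate through the proton toward the forming ester. The forecaster argued that the dimethylamino group would donate into the ring and make C2 less electrophilic and N9 a poorer leaving group. The forecaster thought the tertiary centre at O8 would make the approach to the carbonyl harder. Against this, the nearby base should make O8 strongly nucleophilic, and charge annihilation should give a large driving force. The forecaster judged these effects together and named a figure for the barrier.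

Now the two lengths. The forecaster reasoned that in the gas phase an alkoxide would be a stronger base than acetate, so the proton transfer should not be far in front of bond formation. Even so, O8 would become a good nucleophile only once the proton had shifted substantially. It expected H8 to be clearly shared at the saddle point, with H8-O5 a little stretched beyond a normal bond. The forecaster expected O8-C2 to be partly made in a tetrahedral-like geometry. It also expected the tertiary centre to keep that bond somewhat long.

Now to the calculation. Numbers mean gas-phase electronic energy, counted from the minimum at the start of the path; at the reactant end the molecules form a single complex. The source of both geometries and energies is OrbMol v2 (a neural network potential). The potential approximates ωB97M-V/def2-TZVPD. A small network taught on like steps at the potential's target DFT level adjusted the electronic energies and left the geometries unchanged.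

For the step as drawn, the calculation arrives at an activation barrier of 17.2 kcal/mol. The blind guess of 15.5 kcal/mol for the barrier came out 1.7 kcal/mol too low. The step as a whole comes with a reaction energy of -4.8 kcal/mol between the path's two minima, the products lying together as one complex. The start is one located arrangement of the partners, in one conformer, which need not be the lowest.

Next, the geometry. The reactants have C2-N9 of length 1.47 Å at the reactant end and an O8-H8 distance of 1.00 Å at the start of the path. The transition state has a C2-N9 distance of 1.58 Å in the transition state and an O8-H8 distance of 1.48 Å at the transition state. The Wiberg bond orders were taken from GFN2-xTB. The same saddle point carries a bond order of 0.74 for C2-N9 at the saddle and a bond order of 0.16 for O8-H8. On the forming side it carries a bond order of 0.50 for O8-C2 and a bond order of 0.66 for H8-O5.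

For the new ester bond, the product has O8-C2 measuring 1.36 Å in the path's last minimum, and the saddle point has O8-C2 at 1.78 Å in the transition structure. The guess of 1.70 Å for O8-C2 was 0.08 Å too short.

For H8 and its new partner O5, the product has H8-O5 at 0.98 Å at the product end of the path, and the saddle point has H8-O5 of length 1.05 Å at the transition state. The forecast of 1.18 Å for H8-O5 turned out 0.13 Å too long. The electronic energies contain no zero-point energy, and a hydrogen moves in this step. The path ends with the pyridine off the carbon, and a shallow adduct in between cannot be ruled out at the reference level.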